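Notes to self: read the partners first. In `C[C:9](C)=[C:8]=O` two methyl groups sit on C9, and C8 next to it carries the oxygen. In `Cl[C:2]#[CH:4]` the chlorine sits on C2 and a hydrogen on C4. The step as drawn is `C[C:9](C)=[C:8]=O.Cl[C:2]#[CH:4]>>C[C:9]1(C)[C:8](=O)[CH:4]=[C:2]1Cl`.

As drawn, from left to right, this step is a [2+2] cycloaddition of a ketene with an alkyne to a cyclobutenone.

Two new bonds form, C9-C2 and C8-C4. C9-C8 drops to a single bond, and C4-C2 drops to a double bond. The product `CC1(C)C(=O)C=C1Cl` has a four-membered ring, with the chlorine on the ring carbon next to the carbon that bears the two methyl groups.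

The saddle point and the minima on both sides were optimised at B3LYP-D3(BJ)/def2-SVP; each of the other levels is a single point on those geometries. How high is the barrier at the geometry's own level? What does each other level give for this saddle point, and how far do the numbers differ from level to level?

Barriers are counted from the separated molecules; unless something else is named they are given in electronic energy, in the gas phase, at B3LYP-D3(BJ)/def2-SVP. For the reference, the calculation gives a 21.0 kcal/mol barrier in electronic energy above the separated molecules at B3LYP-D3(BJ)/def2-SVP in the gas phase. The first single point brings a 26.7 kcal/mol barrier in electronic energy above the separated molecules at B3LYP/def2-SVP//B3LYP-D3(BJ)/def2-SVP in the gas phase. The second has a 19.1 kcal/mol barrier in electronic energy above the separated molecules at B3LYP-D3(BJ)/6-31G(d)//B3LYP-D3(BJ)/def2-SVP in the gas phase. Third in line comes a 19.1 kcal/mol barrier in electronic energy above the separated molecules at PBE0-D3(BJ)/def2-SVP//B3LYP-D3(BJ)/def2-SVP in the gas phase. The fourth has a 26.6 kcal/mol barrier in electronic energy above the separated molecules at M06-2X/6-31G(d)//B3LYP-D3(BJ)/def2-SVP in the gas phase. The fifth and final single point brings a 29.4 kcal/mol barrier in electronic energy above the separated molecules at M06-2X/def2-TZVP//B3LYP-D3(BJ)/def2-SVP in the gas phase.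

Now the reaction energies, on the same geometries and in the same order of levels. The reference is a -55.1 kcal/mol reaction energy in electronic energy between the separate, relaxed molecules of the two sides at B3LYP-D3(BJ)/def2-SVP in the gas phase. The first two single points have a -49.2 kcal/mol reaction energy in electronic energy between the separate, relaxed molecules of the two sides at B3LYP/def2-SVP//B3LYP-D3(BJ)/def2-SVP in the gas phase and a -57.6 kcal/mol reaction energy in electronic energy between the separate, relaxed molecules of the two sides at B3LYP-D3(BJ)/6-31G(d)//B3LYP-D3(BJ)/def2-SVP in the gas phase. Then come a -64.0 kcal/mol reaction energy in electronic energy between the separate, relaxed molecules of the two sides at PBE0-D3(BJ)/def2-SVP//B3LYP-D3(BJ)/def2-SVP in the gas phase and a -57.1 kcal/mol reaction energy in electronic energy between the separate, relaxed molecules of the two sides at M06-2X/6-31G(d)//B3LYP-D3(BJ)/def2-SVP in the gas phase. The fifth single point has a -49.1 kcal/mol reaction energy in electronic energy between the separate, relaxed molecules of the two sides at M06-2X/def2-TZVP//B3LYP-D3(BJ)/def2-SVP in the gas phase.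

Back to the saddle point: how far does each single point stand from the geometry's own level? Taking them in the same order, set against B3LYP-D3(BJ)/def2-SVP, B3LYP/def2-SVP//B3LYP-D3(BJ)/def2-SVP raises the barrier, counted from the separated molecules, by 5.7 kcal/mol, both in electronic energy in the gas phase. For the second single point, set against B3LYP-D3(BJ)/def2-SVP, B3LYP-D3(BJ)/6-31G(d)//B3LYP-D3(BJ)/def2-SVP lowers the barrier, counted from the separated molecules, by 1.9 kcal/mol, both in electronic energy in the gas phase. For the third, set against B3LYP-D3(BJ)/def2-SVP, PBE0-D3(BJ)/def2-SVP//B3LYP-D3(BJ)/def2-SVP lowers the barrier, counted from the separated molecules, by 1.9 kcal/mol, both in electronic energy in the gas phase. For the fourth, set against B3LYP-D3(BJ)/def2-SVP, M06-2X/6-31G(d)//B3LYP-D3(BJ)/def2-SVP raises the barrier, counted from the separated molecules, by 5.6 kcal/mol, both in electronic energy in the gas phase. And for the fifth, set against B3LYP-D3(BJ)/def2-SVP, M06-2X/def2-TZVP//B3LYP-D3(BJ)/def2-SVP raises the barrier, counted from the separated molecules, by 8.4 kcal/mol, both in electronic energy in the gas phase.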